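`[H]/N=[CH:2]\[N+:7](=[C:4](C)C)[CH-:5]C`

Bonds to deal with: C5-C2 has to be made and C2-N7 has to be broken, in this reaction: `[H]/N=[CH:2]\[N+:7](=[C:4](C)C)[CH-:5]C>>[H]/N=[CH:2]\[CH:5](C)[N:7]=[C:4](C)C`. The class of this step gathers steps that start from one molecule, drawn from a public data set and recomputed at one level, in each of which, as here, a carbon-carbon bond forms and a carbon-nitrogen bond breaks. Membership goes by the changing bonds and by which of them share an atom, not by what else the molecule bears; the largest member has 10 non-hydrogen atoms. Starting material first, for my own later reference: it is a single molecule, neutral overall, with two formal charges on neighbouring atoms, plus on N7 and minus on C5. N7 has three carbon neighbours, C2, C4 and C5. C4-N7 is drawn as a double bond, and C4 carries two methyl groups. C5 carries one hydrogen and one methyl group beside its single bond to N7, and it holds the formal minus. C2 carries one hydrogen and a double bond to a nitrogen outside the labelled set, and that nitrogen has a hydrogen of its own. The reacting atoms C2, C5 and N7 make a three-membered ring at the saddle point, with C4 outside it. New in the product is the C5-C2 bond. C5 now bears C2, N7, a methyl group and a hydrogen, and it has no formal charge. N7 has no formal charge either, and its carbon neighbours are now C4 and C5. C2 has C5 in the place of N7. In this class one molecule passes through the saddle point; its barriers here are measured from the minimum at the reactant end of the path, at B3LYP-D3(BJ)/def2-SVP, on that level's own geometries and harmonic frequencies, the gas ideal at 1 atm, 298.15 K. From electronic to Gibbs free energy a barrier adds three changes: zero-point energy, thermal enthalpy, and entropy times minus the temperature. This step's barrier: 21.4 kcal/mol in electronic energy, 20.6 kcal/mol in free energy; the correction is -0.8 kcal/mol. Over 135 counted steps of the class: a median correction of -1.6 kcal/mol, -3.1 kcal/mol to -0.2 kcal/mol for four in five; this step's correction lies inside that range. To estimate a further step of this class, take 1.6 kcal/mol off its electronic barrier and expect to be within 1.5 kcal/mol, as for at least four in five counted steps. 21.4 kcal/mol less 1.6 kcal/mol leaves 19.8 kcal/mol; computed: 20.6 kcal/mol; the gap, 0.8 kcal/mol, lies inside the margin.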